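In `CC(C)O[C@@H:2]1[C:4](C)=[CH:5][C:1]1=O>>CC(C)O/[CH:2]=[C:4](\C)[CH:5]=[C:1]=O`, C2 carries the isopropoxy group and one hydrogen, and it sits next to C4, which carries the methyl group. C1 is the carbonyl carbon of the four-membered ring. C5, with its one hydrogen, links C1 to C4 and holds the ring's double bond to C4.

Reading from left to right, C1-C2 breaks and the ring opens. C1-C5 rises to a double bond, and C4-C2 rises to a double bond as well. C5-C4 drops to a single bond. The isopropoxy group stays on C2 and the methyl group stays on C4. The step drawn here, read from left to right, is an electrocyclic ring opening of a cyclobutenone to a vinylketene.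

How high is the barrier to this opening, and what energy separates the two sides? The saddle point and the minima on both sides were optimised at B3LYP-D3(BJ)/def2-SVP, in the gas phase. Unless something else is named, an energy here is an electronic energy at B3LYP-D3(BJ)/def2-SVP in the gas phase, and a barrier is counted from the reactant at its lowest located minimum. For the ring opening, the calculation gives a 21.6 kcal/mol barrier in electronic energy above the reactant at its lowest located minimum at B3LYP-D3(BJ)/def2-SVP in the gas phase. The two sides are separated by a reaction energy in electronic energy between the separate, relaxed molecules of the two sides at B3LYP-D3(BJ)/def2-SVP in the gas phase that comes to -3.4 kcal/mol.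

What do other levels make of this saddle point? Each of them is a single-point energy on the geometries just named. For each, two things are open: how far its barrier lies from the one above, and what reaction energy comes with it.

What does B3LYP-D3(BJ)/def2-TZVP assign to the ring opening? Here the ring opening carries a 20.3 kcal/mol barrier in electronic energy above the reactant at its lowest located minimum at B3LYP-D3(BJ)/def2-TZVP//B3LYP-D3(BJ)/def2-SVP in the gas phase. Its two sides come with a reaction energy in electronic energy between the separate, relaxed molecules of the two sides at B3LYP-D3(BJ)/def2-TZVP//B3LYP-D3(BJ)/def2-SVP in the gas phase that comes to -5.3 kcal/mol. In electronic energy in the gas phase, the change from B3LYP-D3(BJ)/def2-SVP to B3LYP-D3(BJ)/def2-TZVP//B3LYP-D3(BJ)/def2-SVP lowers the barrier, counted from the reactant at its lowest located minimum, by 1.4 kcal/mol.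

What does another functional with another basis set do, in the form of M06-2X/6-311+G(d,p)? The step now has a 23.9 kcal/mol barrier in electronic energy above the reactant at its lowest located minimum at M06-2X/6-311+G(d,p)//B3LYP-D3(BJ)/def2-SVP in the gas phase. For the two sides there is a reaction energy in electronic energy between the separate, relaxed molecules of the two sides at M06-2X/6-311+G(d,p)//B3LYP-D3(BJ)/def2-SVP in the gas phase that comes to -2.4 kcal/mol. In electronic energy in the gas phase, the change from B3LYP-D3(BJ)/def2-SVP to M06-2X/6-311+G(d,p)//B3LYP-D3(BJ)/def2-SVP raises the barrier, counted from the reactant at its lowest located minimum, by 2.3 kcal/mol.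

Two levels come as a pair, with one functional and two basis sets. What does each of them say? With ωB97X-D/6-311+G(d,p), the opening of the ring has a 25.3 kcal/mol barrier in electronic energy above the reactant at its lowest located minimum at ωB97X-D/6-311+G(d,p)//B3LYP-D3(BJ)/def2-SVP in the gas phase. The two sides stand at a reaction energy in electronic energy between the separate, relaxed molecules of the two sides at ωB97X-D/6-311+G(d,p)//B3LYP-D3(BJ)/def2-SVP in the gas phase that comes to 0.5 kcal/mol. In electronic energy in the gas phase, the change from B3LYP-D3(BJ)/def2-SVP to ωB97X-D/6-311+G(d,p)//B3LYP-D3(BJ)/def2-SVP raises the barrier, counted from the reactant at its lowest located minimum, by 3.7 kcal/mol. Its partner, ωB97X-D/def2-TZVP, assigns the step a 24.7 kcal/mol barrier in electronic energy above the reactant at its lowest located minimum at ωB97X-D/def2-TZVP//B3LYP-D3(BJ)/def2-SVP in the gas phase. Beside it stands a reaction energy in electronic energy between the separate, relaxed molecules of the two sides at ωB97X-D/def2-TZVP//B3LYP-D3(BJ)/def2-SVP in the gas phase that comes to -0.8 kcal/mol. In electronic energy in the gas phase, the change from B3LYP-D3(BJ)/def2-SVP to ωB97X-D/def2-TZVP//B3LYP-D3(BJ)/def2-SVP raises the barrier, counted from the reactant at its lowest located minimum, by 3.1 kcal/mol.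

One level remains. What does ωB97M-V/def2-TZVP assign to the ring opening? The step carries a 24.7 kcal/mol barrier in electronic energy above the reactant at its lowest located minimum at ωB97M-V/def2-TZVP//B3LYP-D3(BJ)/def2-SVP in the gas phase. The two sides come with a reaction energy in electronic energy between the separate, relaxed molecules of the two sides at ωB97M-V/def2-TZVP//B3LYP-D3(BJ)/def2-SVP in the gas phase that comes to -0.6 kcal/mol. In electronic energy in the gas phase, the change from B3LYP-D3(BJ)/def2-SVP to ωB97M-V/def2-TZVP//B3LYP-D3(BJ)/def2-SVP raises the barrier, counted from the reactant at its lowest located minimum, by 3.1 kcal/mol.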